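Which bonds change in the step `C1CC1/[CH:4]=[CH:3]/[CH:8]=[CH2:2].C[N:7]=[O:9]>>C[N:7]1[C@@H:4](C2CC2)[CH:3]=[CH:8][CH2:2][O:9]1`, and how high is its barrier?

The ring in which the bonds change consists, at the saddle point, of six reacting atoms: C4, C3, C8 and C2 of the diene, with N7 and O9 of nitrosomethane. As drawn, from left to right, this step is a hetero-Diels-Alder reaction of a diene with a heterodienophile. The diene is a chain of four carbons, with the double bonds C4-C3 and C8-C2 joined by the single bond C3-C8. C2 is a methylene end, and C4 bears one hydrogen and a cyclopropyl group. In nitrosomethane, N7 bears the methyl group and is double-bonded to O9. Two bonds form: C4-N7 joins the substituted end of the diene to nitrogen, and C2-O9 joins the methylene end to oxygen. C4-C3 drops to a single bond, C8-C2 drops to a single bond, C3-C8 rises to a double bond, and N7-O9 drops to a single bond. The saddle point is endo, with the methyl group on N7 as its reference group. New in the product is the ring closed by C4-N7 and C2-O9: N7 now bears three substituents, C4 is a stereocentre carrying the cyclopropyl group, and C2 is a methylene group bound to oxygen.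

In this class two molecules meet at the saddle point; its barriers here are measured from the separated molecules, at B3LYP-D3(BJ)/def2-SVP, on that level's own geometries and harmonic frequencies, each gas ideal at 1 atm, 298.15 K. To the electronic barrier are added the changes in zero-point energy and thermal enthalpy and the entropy term, which is minus the temperature times the change in entropy. +15.5 kcal/mol: that is the correction of this step, whose barrier is 4.1 kcal/mol in electronic energy and 19.6 kcal/mol in free energy. Two molecules become one unit at the saddle point, so free motion turns into vibration: the entropy term alone comes to +14.1 kcal/mol. The class is counted over 630 steps: their median correction is +15.1 kcal/mol, and four in five of them fall between +14.2 kcal/mol and +15.9 kcal/mol; the step told here lies inside that range. With 15.1 kcal/mol added, the electronic barrier met the barrier in free energy within 0.9 kcal/mol in at least four of five counted steps; the same serves for a further step of the class. This step's own sum, 19.2 kcal/mol, misses the computed 19.6 kcal/mol by 0.4 kcal/mol: inside the margin.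

How often such an estimate holds was counted on some computed cases of the class; for further cases it may hold less often.

This step's electronic barrier is better taken from ωB97M-V/def2-TZVP, which on the same geometries gives 12.8 kcal/mol.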